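Two benzene rings flank the reacting chain in the reaction as drawn, `O=[N+]([O-])c1cccc([C:9]#[N+:2][N-:5][C:4](c2ccccc2)=[O:7])c1>>O=[N+]([O-])c1cccc(-[c:9]2[o:7][c:4](-c3ccccc3)[n:5][n:2]2)c1`: a phenyl ring sits on C4, and a second ring, carrying a nitro group meta to the point of attachment, sits on C9. As drawn, from left to right, this step is a ring closure of an N-acyl nitrile imine to a 1,3,4-oxadiazole.

The reactant is an open chain of five atoms, running O7, C4, N5, N2, C9. C9 is bonded to its substituted benzene ring and joined to N2 by a triple bond. N2 carries a formal positive charge, and its neighbour N5 carries a formal negative charge. N5 is also bonded to C4, the carbonyl carbon of a benzoyl group, which holds the phenyl ring and a double bond to O7. The nitro group has its own pair of formal charges, and none of its atoms lies on a bond that changes in this step.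

The two ends of the chain meet: C9-O7 forms, the one new bond of the step, and no bond breaks. C4-O7 drops to a single bond, and N5-C4 rises to a double bond. C9-N2, a triple bond in the reactant, is drawn in the product as a double bond within the ring. The formal charges on N2 and N5 are absent from the product. New in the product is a five-membered ring of C9, O7, C4, N5 and N2, in which O7 bridges the two carbons and the two nitrogens are neighbours; C9 bears the nitro-substituted ring and C4 the phenyl ring.

Barriers from the reactant at its lowest located minimum, in electronic energy, in the gas phase, on geometries optimised at B3LYP-D3(BJ)/def2-SVP. At B3LYP-D3(BJ)/def2-SVP this step's barrier is 6.2 kcal/mol, at B3LYP-D3(BJ)/def2-TZVP 6.1 kcal/mol: a move by -0.1 kcal/mol. That move has a median of -0.2 kcal/mol in its class (97 steps computed alike) and runs from -0.9 kcal/mol to -0.1 kcal/mol in eight of ten: this step lies at the upper edge of that span. Between B3LYP-D3(BJ)/def2-SVP and B3LYP-D3(BJ)/def2-TZVP the class's median move is small, -0.2 kcal/mol: on a next step of this class computed alike it is the allowance that counts: 0.7 kcal/mol around the barrier at B3LYP-D3(BJ)/def2-SVP with the median added, as in eight of ten or more of these steps. For this step the sum is 6.0 kcal/mol and the barrier at B3LYP-D3(BJ)/def2-TZVP 6.1 kcal/mol: 0.1 kcal/mol apart, within the allowance; with nothing added the two barriers lie 0.1 kcal/mol apart; this step is one of the 97 steps counted.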